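The forecaster could see the two structures and the list of bonds that change, and it could see no number from any calculation. Partner A is `[NH2:3][NH:9][OH:4]`, which bears H9, O4, N3, H4 and N9, and partner B is `C[CH:5]=[O:10]`, which bears C5 and O10. In partner A, H9 is bonded to N9 and H4 to O4, and N9 also carries the amino group with N3. In partner B, C5 carries the methyl group and is double-bonded to O10. Two bonds must form, C5-H9 and O10-H4, and two must break, N9-H9 and O4-H4. C5-O10 drops to a single bond and N9-O4 rises to a double bond. The two products are `CCO` and `NN=O`.

The forecaster pictured both hydrogens crossing in one ring of six atoms: C5, H9, N9, O4, H4 and O10. It reasoned that H9 would move to the carbonyl carbon as a hydride-like unit and would carry the main reorganisation. It reasoned that the proton shift of H4 between the two oxygens should be easy and should trail, with H4 still close to O4 at the saddle point. The forecaster expected the step to release energy, and it reasoned that this should keep the saddle point from being late. It concluded that the transition state should be central. The forecaster judged the barrier from double hydrogen transfers of this type onto a carbonyl, and it guessed one length for C5-H9 and one for O4-H4.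

Now the calculation. The path runs in one stage, over a saddle point with a single imaginary frequency of 1353i cm-1. The carbon end of the ring comes up next: the optimised structure has C5-H9 at 1.45 Å at the transition state, and the forecast of 1.45 Å for C5-H9 was exactly right, which counts as a hit. The breaking bond on oxygen starts from O4-H4 at 0.98 Å at the reactant end of the path. The saddle point has O4-H4 at 1.27 Å at the transition state; the forecast of 1.15 Å for O4-H4 was 0.12 Å too short. For the remaining pair, the same structure has N9-H9 at 1.21 Å and O10-H4 at 1.13 Å.

Now to the bonds themselves: the charges are IAO charges and the bond orders are of Wiberg's kind, in the IAO basis, at B3LYP-D3(BJ)/def2-SVP. For the two bonds forming and the two breaking, the bond order of O10-H4 at the transition state, 0.51, is larger than that of C5-H9, 0.32, and the bond order of N9-H9 at the transition state, 0.58, is larger than that of O4-H4, 0.37. Between the heavy atoms stand an N9-O4 bond order of 1.24 at the transition state and a C5-O10 bond order of 1.28. For the pair on H9, C5-H9 stands at 34% of its change in bond order, and N9-H9 stands at 36% of its change in bond order. For the pair on H4, O10-H4 stands at 63% of its change in bond order, and O4-H4 stands at 62% of its change in bond order. The blind forecast that the proton shift of H4 would trail does not hold: H4 is further along than H9. The four forming and breaking bonds have made 49% of their change in bond order on average. Beside that stands a synchronicity of 0.81 at the transition state. The blind forecast that the transition state would be central holds: this is a central transition state.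

That leaves the energy. Energies are given in electronic energy at M06-2X/def2-TZVP//B3LYP-D3(BJ)/def2-SVP in the gas phase, unless something else is named, and a barrier is counted from the separated molecules. The step as a whole comes with a reaction energy of -6.1 kcal/mol in electronic energy between the separate, relaxed molecules of the two sides at M06-2X/def2-TZVP//B3LYP-D3(BJ)/def2-SVP in the gas phase. The price of reaching the saddle point differs between the partners: the electronic distortion energy of partner A at B3LYP-D3(BJ)/def2-SVP in the gas phase, 56.6 kcal/mol, is larger than that of partner B, 15.0 kcal/mol. Set against that price is an electronic interaction energy of -51.2 kcal/mol between the two distorted partners at the transition state at B3LYP-D3(BJ)/def2-SVP in the gas phase. The 56.6 kcal/mol of electronic energy to distort partner A, the 15.0 kcal/mol of electronic energy to distort partner B and the electronic interaction energy of -51.2 kcal/mol between them add up to the barrier of 20.4 kcal/mol in electronic energy above the separated molecules at B3LYP-D3(BJ)/def2-SVP in the gas phase. Now the height of the climb itself: on the geometries optimised at B3LYP-D3(BJ)/def2-SVP, the saddle point's and those of the minima on both sides, the barrier in electronic energy above the separated molecules in the gas phase comes to 20.4 kcal/mol at B3LYP-D3(BJ)/def2-SVP, 33.4 kcal/mol at ωB97M-V/def2-TZVP and 31.6 kcal/mol at M06-2X/def2-TZVP. The blind forecast of 22.0 kcal/mol for the barrier in electronic energy above the separated molecules at M06-2X/def2-TZVP//B3LYP-D3(BJ)/def2-SVP in the gas phase was 9.6 kcal/mol too low.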